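Let us start with what hangs on the reacting carbons in `FC(F)(F)/[C:5]([CH:4]=[CH2:7])=[CH:6]\COC/[CH:1]=[CH:9]/F>>FC(F)(F)[C:5]1=[CH:4][CH2:7][C@H:9](F)[C@H:1]2COC[C@@H:6]12`. C5 carries the trifluoromethyl group, and it stands inside the chain C7, C4, C5, C6, with C7 as a methylene end. C9 carries the fluorine and is double-bonded to C1. From C6 and from C1 a methylene group runs to one and the same ether oxygen, so everything that reacts lies in one molecule.

Now we read across the arrow. C7-C9 forms and C6-C1 forms, which makes two new bonds. C4-C5 rises to a double bond, while C7-C4, C5-C6 and C9-C1 each drop to a single bond. The product as drawn has a six-membered carbon ring with a five-membered ring fused to it, and that second ring holds the oxygen.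

The step drawn here, read from left to right, is an intramolecular Diels-Alder reaction.

We have the saddle point and the minima on both sides optimised at B3LYP-D3(BJ)/def2-SVP, and at that saddle point the ring fusion is cis. Every other level we write up here is a single point on those geometries. How high does the saddle point stand at each level? How far apart do the numbers lie from level to level? And what does the reaction energy come to?

Unless the sentence names something else, read every energy as electronic energy at B3LYP-D3(BJ)/def2-SVP in the gas phase and every barrier as measured from the reactant at its lowest located minimum.

Let us write the barriers in a column. For the level of the geometry itself, the calculation arrives at a barrier that comes to 21.1 kcal/mol above the reactant at its lowest located minimum, in electronic energy at B3LYP-D3(BJ)/def2-SVP in the gas phase. Next on the board goes a barrier that comes to 18.9 kcal/mol above the reactant at its lowest located minimum, in electronic energy at PBE0-D3(BJ)/def2-SVP//B3LYP-D3(BJ)/def2-SVP in the gas phase. Beneath it we write a barrier that comes to 24.7 kcal/mol above the reactant at its lowest located minimum, in electronic energy at M06-2X/6-311+G(d,p)//B3LYP-D3(BJ)/def2-SVP in the gas phase. Then comes a barrier that comes to 27.2 kcal/mol above the reactant at its lowest located minimum, in electronic energy at ωB97X-D/6-311+G(d,p)//B3LYP-D3(BJ)/def2-SVP in the gas phase. The column closes with a barrier that comes to 26.4 kcal/mol above the reactant at its lowest located minimum, in electronic energy at ωB97M-V/def2-TZVP//B3LYP-D3(BJ)/def2-SVP in the gas phase.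

Now we turn to the product end of the path, taking the levels in the same order. We begin with a -45.8 kcal/mol reaction energy between the reactant and the product, each at its lowest located minimum, in electronic energy at B3LYP-D3(BJ)/def2-SVP in the gas phase. The next line carries a -56.4 kcal/mol reaction energy between the reactant and the product, each at its lowest located minimum, in electronic energy at PBE0-D3(BJ)/def2-SVP//B3LYP-D3(BJ)/def2-SVP in the gas phase. Beneath it stands a -48.2 kcal/mol reaction energy between the reactant and the product, each at its lowest located minimum, in electronic energy at M06-2X/6-311+G(d,p)//B3LYP-D3(BJ)/def2-SVP in the gas phase. Then we write a -50.0 kcal/mol reaction energy between the reactant and the product, each at its lowest located minimum, in electronic energy at ωB97X-D/6-311+G(d,p)//B3LYP-D3(BJ)/def2-SVP in the gas phase. This column closes with a -49.5 kcal/mol reaction energy between the reactant and the product, each at its lowest located minimum, in electronic energy at ωB97M-V/def2-TZVP//B3LYP-D3(BJ)/def2-SVP in the gas phase.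

Back to the barrier column, line by line, in the same order once more. Taking the second line of the column, set against B3LYP-D3(BJ)/def2-SVP, PBE0-D3(BJ)/def2-SVP//B3LYP-D3(BJ)/def2-SVP lowers the barrier, counted from the reactant at its lowest located minimum, by 2.2 kcal/mol; both barriers are in electronic energy in the gas phase. On the third line, set against B3LYP-D3(BJ)/def2-SVP, M06-2X/6-311+G(d,p)//B3LYP-D3(BJ)/def2-SVP raises the barrier, counted from the reactant at its lowest located minimum, by 3.6 kcal/mol; both barriers are in electronic energy in the gas phase. On the fourth, set against B3LYP-D3(BJ)/def2-SVP, ωB97X-D/6-311+G(d,p)//B3LYP-D3(BJ)/def2-SVP raises the barrier, counted from the reactant at its lowest located minimum, by 6.1 kcal/mol; both barriers are in electronic energy in the gas phase. And on the fifth, set against B3LYP-D3(BJ)/def2-SVP, ωB97M-V/def2-TZVP//B3LYP-D3(BJ)/def2-SVP raises the barrier, counted from the reactant at its lowest located minimum, by 5.3 kcal/mol; both barriers are in electronic energy in the gas phase.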